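`C[Si](C)(C)[N:4]=[N+:6]=[N-:8].CO[C:5](C)=[CH2:1]`

The bonds that change in this cycloaddition lie in a ring of five atoms: N4, N6 and N8 of the azide, C1 and C5 of the alkene. The azide is `C[Si](C)(C)[N:4]=[N+:6]=[N-:8]`, in which N4 carries the trimethylsilyl group and N8 is the terminal nitrogen with the formal negative charge. The alkene is `CO[C:5](C)=[CH2:1]`, in which C1 is the methylene end and C5 bears a methyl and a methoxy group. The product, `CO[C@:5]1(C)[N:8]=[N:6][N:4]([Si](C)(C)C)[CH2:1]1`, is a five-membered heterocycle. In it the silylated nitrogen is joined to the methylene carbon and the terminal nitrogen to the substituted carbon.

Read from the drawn structures, two bonds form: N4-C1 forms, and N8-C5 forms. Inside the alkene, C1-C5 drops to a single bond. Inside the azide, N4-N6 drops to a single bond. No bond is broken outright.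

Three questions remain open once the structures have been read. Do the two new bonds change together or one after the other? Where on the path does the transition state lie? How high is the barrier?

Two conventions are needed for what comes next. On the description of bonding, by bond order is meant the Wiberg bond order in the IAO basis, by charge the IAO charge. On the energies, unless something else is named, an energy here is an electronic energy at B3LYP-D3(BJ)/def2-SVP in the gas phase, and a barrier is counted from the complex of the two partners.

The path is taken from the reactant end, and the thing to look at is the pair of nitrogen-carbon contacts across the ring. In the calculation, at 2% of the stretch of the path in which the bonds change the electronic energy at B3LYP-D3(BJ)/def2-SVP in the gas phase is 18.9 kcal/mol above the complex of the two partners, with N4-C1 at 2.46 Å (bond order 0.06), N8-C5 at 2.55 Å (0.05).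

The next place to inspect the same two contacts lies in the middle of the stretch. There, at 50% of that stretch the energy is 30.7 kcal/mol, with N4-C1 at 2.02 Å (bond order 0.49), N8-C5 at 2.06 Å (0.44).

As for the saddle point itself, the transition state lies at 43% of the stretch of the path in which the bonds change.

The sequence of the two new bonds can be stated only as far as the calculation settles it. Along the path N4-C1 and N8-C5 change together.

What remains is the height of the climb. The optimised path has a 31.3 kcal/mol barrier in electronic energy above the complex of the two partners at B3LYP-D3(BJ)/def2-SVP in the gas phase. A single-point evaluation on the same geometries yields a 35.0 kcal/mol barrier in electronic energy above the complex of the two partners at ωB97M-V/def2-TZVP//B3LYP-D3(BJ)/def2-SVP in the gas phase.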